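How high is the barrier for this step? Read the step from its drawing: `[Pd+:6]<-1(<-[P:5](C)(C)CC[P:3]1(C)C)[CH2:1][CH2:4]c1cccc(Cl)c1C(NC1CCN(C2COC2)CC1)=O>>[PdH+:6]<-1<-2(<-[P:5](C)(CC[P:3]2(C)C)C)<-[CH:4](c2cccc(c2C(=O)NC2CCN(CC2)C2COC2)Cl)=[CH2:1]1` The step is the loss of a beta hydrogen from a cationic palladium alkyl to the metal. As drawn, Pd6-H4 forms, and C4-H4 breaks; C4 joins Pd6 as part of the bound alkene. Behind both geometries and energies stands OrbMol v2 (a neural network potential). In the starting complex Pd6 carries bis(dimethylphosphino)ethane. C4 also carries a benzene ring, with an amide on the ring position next to that bond and a chlorine one position further on. The amide nitrogen carries a piperidine ring, and the piperidine nitrogen an oxetane ring. At the start H4 and C4 are held by Pd6 in an agostic contact that is not drawn. On Pd6, C1 lies opposite P5 at the start and the former H4 opposite P3 at the end, and no rearranged form was examined.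

A blind forecaster was given a note on the starting form, the drawing and the kind of step, and no number. It judged that the start already lay far along the path, with the side-held hydrogen stretched on C4, and that little bond reorganisation remained, so it looked for a small barrier. It took the strongly donating diphosphine to help cleavage through back-donation into the breaking bond. Against that, it charged the end with a penalty for placing the new hydride opposite P3 and for C1 giving up a strong alkyl bond opposite P5. The aryl ring seemed a help through conjugation with the forming double bond and support for partial positive charge at C4, though the ortho amide limited this by twisting the ring and crowding the metal. It set aside the chlorine as remote and the amine ring as a spectator. On balance it placed the alkene hydride slightly uphill, and with the end that near the saddle point in energy it called the saddle point late, with Pd6-H4 already near a true hydride length and C4-H4 well stretched.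

The calculation now takes over. OrbMol v2 was fitted to ωB97M-V/def2-TZVPD; a small network trained at this level on like steps corrected the electronic energies. The whole holds a single positive charge overall, and no counterion was included. Energies are gas-phase electronic energy, counted from the first minimum. The step has a barrier that comes to 6.9 kcal/mol. The barrier is that of a single starting conformer. On the barrier the forecaster named 5.0 kcal/mol, which is 1.9 kcal/mol too low. The second minimum sits 3.9 kcal/mol above the first. The forecast of 3.0 kcal/mol for end minus start was 0.9 kcal/mol too low. In one direction, forward or back, the barrier lies near the method's error. The electronic energies include no zero-point energy, while a hydrogen moves in this step.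

The geometry tests the call of a late saddle point. C4-H4 runs from 1.16 Å at the start to 1.69 Å at the saddle point. The guess for C4-H4 at the saddle point, 1.52 Å, came out 0.17 Å too short. Pd6-H4 passes from 1.60 Å in the transition state to 1.57 Å at the end. On Pd6-H4 at the saddle the forecaster said 1.63 Å, which is 0.03 Å too long. Turning to the remaining atoms, at the start Pd6-C4 is 2.39 Å, at the transition state 2.28 Å. At the saddle point Pd6-C1 reads 2.15 Å; it is 2.02 Å at the start and 2.28 Å at the end. C1-C4 is 1.51 Å at the start, 1.41 Å at the saddle point and 1.36 Å at the end. The phosphorus atoms complete the picture. Pd6-P3 measures 2.32 Å at the saddle, against 2.23 Å at the start and 2.36 Å at the end. Pd6-P5 runs from 2.36 Å through 2.28 Å in the transition state to 2.24 Å. The angle C1-Pd6-P3 runs from 92° at the start to 95° in the transition structure and to 87° at the end.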